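The drawing `[CH3:8][OH:9].CCCC[C:7](C)=[O:4]>>[CH2:8]=[O:9].CCCC[C@H:7](C)[OH:4]` has a methyl group and a butyl chain on the carbonyl carbon C7, with O4 double-bonded to it. In the other partner, `[CH3:8][OH:9]`, C8 carries three hydrogens, H8 among them, and is joined to O9, which carries H9. There are only these two molecules in the drawing, with no metal and no base. H8-C7 and H9-O4 form, while H8-C8 and O9-H9 break. C8-O9 rises to a double bond and C7-O4 drops to a single bond, and `C=O` comes away from `CCCC[C@H](C)O`. The step drawn here, read from left to right, is an uncatalysed transfer of two hydrogens from an alcohol to a carbonyl group.

The forecaster reasoned that no metal and no base would help the transfer, and it judged the step costly. It argued that the methyl and butyl groups should make C7 a poor target for H8. The forecaster reasoned that a formaldehyde carbonyl would be worth less than a ketone carbonyl, so the step should be uphill. It reasoned that O9 would release H9 readily, and it expected the O9-H9 change to run ahead of the H8-C8 change. The forecaster assumed that an uphill step should have a transition state that would look like the products, so it guessed a late one. It pictured one cycle through all the reacting atoms and expected a single stage.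

Now to the path, read from the reactant end. A practical reader wants two things from it: where the top sits and how high it is. Barriers are counted from the complex of the two partners; unless something else is named they are given in electronic energy, in the gas phase, at B3LYP-D3(BJ)/def2-SVP. Charges are IAO charges and bond orders are Wiberg bond orders in the IAO basis.

Where does the transition state lie? The transition state lies at 43% of the stretch of the path in which the bonds change. The blind forecast that the transition state would be late does not hold: judged by how far the bond changes have come at the transition state, 52% on average (under 40% early, over 60% late), the transition state is central; the per cent of the stretch says where it lies on the way, which is another measure. Look at H8 and H9 at that spot: at 43% of the stretch of the path in which the bonds change the electronic energy at B3LYP-D3(BJ)/def2-SVP in the gas phase is 35.3 kcal/mol above the complex of the two partners, with H8-C7 at 1.35 Å (bond order 0.45), H9-O4 at 1.14 Å (0.49), H8-C8 at 1.34 Å (0.48), O9-H9 at 1.25 Å (0.38).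

How high is the barrier? The climb comes out as a 39.9 kcal/mol barrier in electronic energy above the complex of the two partners at ωB97M-V/def2-TZVP//B3LYP-D3(BJ)/def2-SVP in the gas phase. The path's own figure is a 35.3 kcal/mol barrier in electronic energy above the complex of the two partners at B3LYP-D3(BJ)/def2-SVP in the gas phase. The blind forecast of 42.0 kcal/mol for the barrier in electronic energy above the complex of the two partners at B3LYP-D3(BJ)/def2-SVP in the gas phase came out 6.7 kcal/mol too high.

Do the bonds change together or one after the other? Along the path H9-O4 and H8-C7 change together. Turning to the two bonds that break, the blind forecast that O9-H9 would change before H8-C8 along the path has the numbers leaning for it: the bond orders at the transition state put O9-H9 ahead, though it does not lead by enough on every measure for a firm call. As for the overall profile, the forecast that the path would run in one stage holds: the path runs in one stage.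

Next, the atoms to watch are C8 and O9: at 96% of the stretch of the path in which the bonds change the electronic energy at B3LYP-D3(BJ)/def2-SVP in the gas phase is 20.7 kcal/mol above the complex of the two partners, with H8-C7 at 1.11 Å (bond order 0.86), H9-O4 at 0.98 Å (0.79), H8-C8 at 1.84 Å (0.07), O9-H9 at 1.74 Å (0.08). At 96% of that stretch the path is not yet at its end: the energy there lies 9.0 kcal/mol above the minimum at the product end of the path. The calculation gives a reaction energy of 11.7 kcal/mol in electronic energy between the minima at the two ends of the path at B3LYP-D3(BJ)/def2-SVP in the gas phase.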